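One bond has to be made in `CC/[C:2]([CH+][CH:5]=[CH2:3])=[CH:7]\C(F)(F)F>>CC[C:2]1=C[CH+:5][CH2:3][C@@H:7]1C(F)(F)F`: C3-C7 forms, and no bond is broken outright. C3-C5 drops to a single bond, C2-C7 drops to a single bond, and the bond between C2 and the unlabelled CH carbon rises to a double bond. The methylene end C3 carries the new bond, and its partner C7 bears the trifluoromethyl group. C2, the neighbour of C7, bears the ethyl group. On the left the formal positive charge is drawn on the unlabelled carbon between C2 and C5; on the right it stands on C5. The product holds a five-membered ring.

The step drawn here, read from left to right, is a 4 pi electrocyclic ring closure of a pentadienyl cation.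

How high is the saddle point between these two structures? In what follows, barriers are counted from the reactant at its lowest located minimum; unless something else is named they are given in electronic energy, in the gas phase, at ωB97M-V/def2-TZVP//B3LYP-D3(BJ)/def2-SVP. The saddle point stands at a 7.4 kcal/mol barrier in electronic energy above the reactant at its lowest located minimum at ωB97M-V/def2-TZVP//B3LYP-D3(BJ)/def2-SVP in the gas phase.

Does that height depend on the kind of energy quoted? Vibrations enter next, with a 6.7 kcal/mol barrier in electronic energy with zero-point energy above the reactant at its lowest located minimum at ωB97M-V/def2-TZVP//B3LYP-D3(BJ)/def2-SVP in the gas phase. Thermal terms then give a 6.1 kcal/mol barrier in enthalpy above the reactant at its lowest located minimum at ωB97M-V/def2-TZVP//B3LYP-D3(BJ)/def2-SVP in the gas phase. Next in line comes a 7.5 kcal/mol barrier in free energy (harmonic, 1 atm) above the reactant at its lowest located minimum at ωB97M-V/def2-TZVP//B3LYP-D3(BJ)/def2-SVP in the gas phase.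

What becomes of the free energy when the softest vibrations are treated differently? The treatment of low modes after Grimme gives each vibration an entropy between that of a harmonic oscillator and that of a free rotor, the softer vibrations lying closer to the rotor, while zero-point energy and enthalpy stay harmonic. That treatment brings a 7.4 kcal/mol barrier in free energy (low modes after Grimme, 1 atm) above the reactant at its lowest located minimum at ωB97M-V/def2-TZVP//B3LYP-D3(BJ)/def2-SVP in the gas phase.

And the standard state? Changing it in the harmonic treatment gives a 7.5 kcal/mol barrier in free energy (harmonic, 1 M) above the reactant at its lowest located minimum at ωB97M-V/def2-TZVP//B3LYP-D3(BJ)/def2-SVP in the gas phase. Changing it in the low-mode treatment gives a 7.4 kcal/mol barrier in free energy (low modes after Grimme, 1 M) above the reactant at its lowest located minimum at ωB97M-V/def2-TZVP//B3LYP-D3(BJ)/def2-SVP in the gas phase.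

From where is the barrier counted? Every number so far starts at the reactant's lowest minimum. The path has a starting point of its own, with a 1.2 kcal/mol barrier in electronic energy above the minimum at the reactant end of the path at ωB97M-V/def2-TZVP//B3LYP-D3(BJ)/def2-SVP in the gas phase.

Where does the step lead? The step has a -40.4 kcal/mol reaction energy in electronic energy between the minima at the two ends of the path at ωB97M-V/def2-TZVP//B3LYP-D3(BJ)/def2-SVP in the gas phase. The calculation gives a -36.4 kcal/mol reaction energy in electronic energy between the minima at the two ends of the path at B3LYP-D3(BJ)/def2-SVP in the gas phase.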